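Structures as drawn: `c1(cccc(Br)c1)/C(=N\NC(=S)N)c1cc(cc([c:8]1)OC[CH:9]=[CH2:6])C(c1cc(ccc1)Br)=O>>S=C(N/N=C(\c1cc(Br)ccc1)c1cc(cc2OC[CH:9][CH2:6][c:8]21)C(=O)c1cc(ccc1)Br)N`. C8 is the ring carbon with the open valence. One neighbour of C8 bears the allyloxy oxygen, and the other bears the carbon of the carbon-nitrogen double bond, which also carries a bromophenyl ring. C6 is the terminal methylene of the allyl group, double-bonded to C9, and C9 is tied through a methylene to that oxygen.

What has to change? C6-C8 forms, and C6-C9 turns into a single bond. In the product C9 carries the radical, inside the new ring. This is a six-membered ring closure by an aryl radical onto an allyl group.

The forecaster reasoned that an aryl radical of this kind is very reactive. It thought that the intrinsic barrier for addition to a terminal alkene is small. The tether should raise that barrier here. The forecaster argued that the chain must reorganise for the far alkene end to reach the radical orbital. The forecaster mistook attack at the unsubstituted terminal carbon for the easiest approach, which with this tether is normally exo attack at the internal carbon, C9. A long forming bond would be expected at the transition state. The forecaster reasoned that the tether pulls the atoms together, so that bond should be slightly shorter than in an unconstrained addition.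

How long are the bonds at the transition state? The reactant has C6-C9 of length 1.32 Å at the reactant end of the path. The optimised transition state has C6-C8 at 2.30 Å in the transition structure and C6-C9 at 1.35 Å in the transition structure. For the forming bond, the forecast of 2.30 Å for C6-C8 was right to the printed digit. The product has C6-C8 of length 1.51 Å at the path's product end and C6-C9 at 1.48 Å at the path's product end.

Now, how high does the barrier lie? Barriers start from the path's first minimum, as gas-phase electronic energy. The neural network potential OrbMol v2 provided both energies and geometries. The climb comes out as a 6.7 kcal/mol barrier. The blind guess of 9.0 kcal/mol for the barrier turned out 2.3 kcal/mol too high. And where does the step land? The calculation puts it at a reaction energy of -35.2 kcal/mol between the path's two minima. The barrier is that of a single starting conformer. The potential was built to copy ωB97M-V with def2-TZVPD.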